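The forecaster had the drawn structures in front of it, along with the bonds that change, the level, the medium and what was asked. It had no number from the calculation: no energy, no length, no charge. What it could see was the step as drawn: `[N-:6]=[N+:5]=[O:7].COC(OC)/[CH:3]=[CH:4]\C>>COC(OC)[C@H:3]1[O:7][N:5]=[N:6][C@H:4]1C`.

As drawn, from left to right, this step is a 1,3-dipolar cycloaddition of nitrous oxide to an alkene.

Partner A is `[N-:6]=[N+:5]=[O:7]`, which bears N5, N6 and O7, and partner B is `C/[CH:4]=[CH:3]\C(OC)OC`, which bears C3 and C4. Reading the drawing as a chemist does, C3 carries the two methoxy groups on one further carbon, and C4 carries the methyl group. Nothing leaves, so every atom of both partners ends up in the product. Two bonds form, O7-C3 and N6-C4. C3-C4 drops to a single bond, and so does O7-N5. The product holds a five-membered ring made of O7, N5, N6, C4 and C3.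

The forecaster reasoned that partner A was stable and stiff, with little ability to give or accept electrons. The forecaster judged that neither substituent on partner B would polarise the double bond strongly. The forecaster concluded that the barrier would lie near the high end for partner A.

Turning to the new bonds, the forecaster argued that N6 would be the more nucleophilic end, with the larger orbital, but this is probably mistaken, as the nucleophilic end of nitrous oxide is usually taken to be the oxygen. The forecaster reasoned that O7 would be a harder, less polarisable atom and would form its bond later. The forecaster inferred that N6-C4 would be the shorter of the two forming bonds at the transition state.

The forecaster pictured both ring bonds as still long at that point. It reasoned that the electronic reorganisation of partner A would be well under way. The transition state should therefore lie roughly midway between reactants and product.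

Now the calculation, one question at a time. The setting, unless another is named: electronic energy, ωB97M-V/def2-TZVP//B3LYP-D3(BJ)/def2-SVP, the gas phase, with a barrier measured from the separated molecules.

What does each partner pay to reach the top? The 35.8 kcal/mol of electronic energy to distort partner A, the 9.2 kcal/mol of electronic energy to distort partner B and the electronic interaction energy of -22.1 kcal/mol between them add up to the barrier of 22.9 kcal/mol in electronic energy above the separated molecules at B3LYP-D3(BJ)/def2-SVP in the gas phase.

How high is the climb in the main setting? The calculation arrives at a 28.1 kcal/mol barrier above the separated molecules, in electronic energy at ωB97M-V/def2-TZVP//B3LYP-D3(BJ)/def2-SVP in the gas phase.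

The blind forecast of 29.0 kcal/mol for the barrier in electronic energy above the separated molecules at ωB97M-V/def2-TZVP//B3LYP-D3(BJ)/def2-SVP in the gas phase turned out 0.9 kcal/mol too high, which counts as a hit.

What does the whole step pay back? The ledger closes with a -15.5 kcal/mol reaction energy between the separate, relaxed molecules of the two sides, in electronic energy at ωB97M-V/def2-TZVP//B3LYP-D3(BJ)/def2-SVP in the gas phase.

Which orbitals face each other across the gap? The gap from the HOMO of partner A to the LUMO of partner B at B3LYP-D3(BJ)/def2-SVP, 9.7 eV, is larger than the gap from the HOMO of partner B to the LUMO of partner A at B3LYP-D3(BJ)/def2-SVP, 6.4 eV.

Next comes the saddle point itself. The path runs in one stage, and the structure at the top has a single imaginary frequency of 450i cm-1.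

The optimised geometry has O7-C3 measuring 2.07 Å at the transition state.

The forecast of 2.35 Å for O7-C3 turned out 0.28 Å too long.

On the other new bond, the geometry has N6-C4 measuring 2.00 Å.

The forecast of 2.15 Å for N6-C4 turned out 0.15 Å too long, which counts as a hit.

The finished ring has O7-C3 measuring 1.44 Å at the product end of the path and N6-C4 measuring 1.48 Å.

By bond order is meant the Wiberg bond order in the IAO basis, by charge the IAO charge, at B3LYP-D3(BJ)/def2-SVP.

How much charge crosses between the molecules on the way up? Partner B has given up 0.17 e of charge at the transition state, and partner A has taken up 0.17 e of charge at the transition state.

And how far have the bonds come? The saddle point carries O7-C3 with a bond order of 0.34 at the transition state and N6-C4 with a bond order of 0.44. The bonds present from the start stand at C3-C4 with a bond order of 1.44, O7-N5 with a bond order of 1.38 and N6-N5 with a bond order of 2.08.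

O7-C3 has made 37% of its change in bond order, and N6-C4 has made 46% of its change in bond order. The two forming bonds have made 41% of their change in bond order on average. The pair of new bonds shows a synchronicity of 0.88 at the transition state.

The blind forecast that the transition state would be central holds: this is a central transition state.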